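Look at the reactant end of the path, before any bond has started to change, and take the reaction as it is drawn: `[CH2:4]=[CH:1][CH2:8][CH2:7][CH:6]=[CH2:5]>>[CH2:4]([CH:1]=[CH2:8])[CH2:5][CH:6]=[CH2:7]`. The step drawn here, read from left to right, is a Cope rearrangement.

What do you have at that reactant end? You have an open chain of six carbons. Walk along it and you meet C4, C1, C8, C7, C6 and C5. There are two double bonds, C4-C1 at one end of the chain and C6-C5 at the other. Between them lies the single bond C8-C7, which joins two inner methylene groups.

What sits on these atoms? Hydrogen, and nothing else. C4, C5, C7 and C8 each carry two hydrogens, while C1 and C6 carry one each. The chain bears no substituent and no heteroatom, and each of its six carbons is a reacting atom.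

Now go to the other side of the arrow. Which bonds have to change? Read the labels in the product and the chain runs C8, C1, C4, C5, C6, C7. So C4-C5 forms, joining the two methylene ends of the reactant, and C8-C7 breaks, separating its two inner methylene groups. That makes one new single bond and one lost single bond. The double bonds move as well: C1-C8 rises to a double bond, and so does C7-C6. Meanwhile C4-C1 drops to a single bond, and so does C6-C5.

What has become of the methylene groups? C4 and C5 are the inner pair in the product, and C8 and C7 are its two methylene ends. Strip off the labels and the product is the same molecule as the reactant, `C=CCCC=C`. The labels alone tell the two ends of the path apart.

And what lies between those ends? At the saddle point the six reacting atoms form a ring with the shape of a boat. Go round that ring and you pass C4, C1, C8, C7, C6 and C5, with C4-C5 and C8-C7 as the two bonds that are forming and breaking.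

Energies are electronic, at B3LYP-D3(BJ)/def2-SVP in the gas phase, counted from the minimum at the reactant end of the path; how far a bond has come means the share made of its change in Wiberg bond order between the path's two ends. 40.2 kcal/mol up to the saddle point, 0.0 kcal/mol from end to end of the path. The saddle point in numbers: C4-C5 2.22 Å (bond order 0.40) and C8-C7 2.22 Å (bond order 0.40). There the two forming and breaking bonds have come 50% of their way on the mean; in its class, 509 steps computed alike, the median is 49% and eight of ten lie between 47% and 53%: this step lies inside that span. Cut in two at their median reaction energy, -2.0 kcal/mol, these steps part so: the half with the lower reaction energies has its saddle points at a median of 48%, the other half at 50%: in this class the bonds have come less far at the saddle points of the steps with the lower reaction energies; this step is of the half with the higher reaction energies. From class to class: of the 87 classes computed alike, the third whose median reaction energies are the most downhill (-107.9 kcal/mol to -31.5 kcal/mol) has its classes' saddle points at a median of 27%, the middle third 39%, the third at the uphill end (-9.5 kcal/mol to +39.7 kcal/mol) 51%; this step's class, at -2.0 kcal/mol, is of the last third; for related steps textbooks know this direction, the more downhill the earlier the saddle point, as the Hammond postulate. Eight of ten or more of the steps of this step's class keep within 4 points of its median; allow for as much on a next step of the class; less far the lower that next step's reaction energy.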